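Notes for later, reading off the drawings. The azide `CC(C)[N:7]=[N+:1]=[N-:5]` has an isopropyl group on N7, and that is its one substituent. The alkene `C[C:9]([N+](=O)[O-])=[CH2:2]` has its groups on one end: C9 bears a methyl group and a nitro group, while C2 is a bare methylene end with its two hydrogens. The product is drawn as `CC(C)[N:7]1[N:1]=[N:5][C@@:9](C)([N+](=O)[O-])[CH2:2]1`.

As drawn, from left to right, this step is a 1,3-dipolar cycloaddition of an azide to an alkene.

The azide chain runs N7, N1, N5. N7 is drawn neutral, with a double bond to N1. N1 holds a formal plus charge and N5 a formal minus charge, and N5 is the end of the chain, with nothing on it beyond N1. In the alkene, C2-C9 is the double bond. The nitro group has its own formal charges, plus on its nitrogen and minus on one oxygen, and it has them on both sides of the arrow.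

Now the pairing of the ends. N7, the substituted end of the azide, meets C2, the methylene end of the alkene. N5, the bare end of the azide, meets C9, the carbon with the methyl and nitro groups. Two bonds form: N7-C2 and N5-C9. N7-N1 drops to a single bond, and C2-C9 drops to a single bond. N1-N5 is drawn double on both sides.

What is new in the product is the ring through N7, N1, N5, C9 and C2, with no formal charge left on the azide nitrogens. N7 now bears three single bonds, and C9 has four different neighbours and a defined configuration as drawn.

Both barriers count from the separated molecules, at B3LYP-D3(BJ)/def2-SVP in the gas phase, with geometries and harmonic frequencies of that level; in this class two molecules meet at the saddle point.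

Vibrations keep half a quantum each even at absolute zero: the zero-point energy; its change on the way to the saddle point goes into the barrier.

8.8 kcal/mol in electronic energy, 10.1 kcal/mol with zero-point energy: a correction of +1.3 kcal/mol.

470 reactions counted for the class: a median correction of +1.1 kcal/mol, four in five between +0.9 kcal/mol and +1.4 kcal/mol.

Among these reactions a correction of +1.1 kcal/mol brought the electronic barrier to the one with zero-point energy, within a margin of 0.3 kcal/mol, in at least four cases in five.

Here: 9.9 kcal/mol by the sum, 10.1 kcal/mol by the calculation: 0.2 kcal/mol apart, inside the margin.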